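Start with what sits on the reacting atoms, as you can read it from the drawing: `COC(=O)c1cn[c:6]([N:8]=[N+:7]=[N-:2])[n:9]c1>>COC(=O)c1cn[c:6]2[n:8][n:7][n:2][n:9]2c1`. As drawn, from left to right, this step is an azide-tetrazole ring closure. What do you see at C6? It is a carbon of a pyrimidine ring, and it carries the azide chain: N8 is bonded to C6, N7 bears the positive charge and N2 the negative charge. Both ring neighbours of C6 are nitrogens, and one of them, N9, is the reacting ring atom. Where is the ester? The methyl ester group stands on the ring carbon para to C6. Which bond is new? N9-N2 forms, joining the end of the azide chain to the ring nitrogen, and C6-N8 gains double-bond character. What have you got then? The product carries a five-membered tetrazole ring of C6, N8, N7, N2 and N9, fused to the six-membered ring along C6-N9, and N9 now bears three ring bonds. The formal charges on N7 and N2 are gone. Barriers from the reactant at its lowest located minimum, in electronic energy, in the gas phase, on geometries optimised at B3LYP-D3(BJ)/def2-SVP. 27.7 kcal/mol at M06-2X/def2-TZVP, 24.1 kcal/mol at ωB97M-V/def2-TZVP: this step's barrier moves by -3.6 kcal/mol between the two. Computed alike, 430 steps of its class show a median move of -3.4 kcal/mol; between -3.6 kcal/mol and -2.9 kcal/mol fall eight of ten moves: this step lies at the lower edge of that span. For a next step computed alike, put the ωB97M-V/def2-TZVP barrier at the M06-2X/def2-TZVP barrier plus the class's median, allowance 0.5 kcal/mol: the sum lay that near in eight of ten or more of the steps counted. Taken as it is, this step's barrier at M06-2X/def2-TZVP misses the one at ωB97M-V/def2-TZVP by 3.6 kcal/mol; with the median added the sum reads 24.3 kcal/mol and misses by 0.2 kcal/mol: within the allowance. This step is one of the 430 steps counted.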